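`C[SiH2:8][CH2:5]/[CH:7]=[CH:6]/c1ccc(F)cc1>>C[SiH2:8][C@H:6](c1ccc(F)cc1)[CH:7]=[CH2:5]`

`CC(C)(C)/[CH:6]=[CH:7]/[CH2:5][SiH2:8]C>>CC(C)(C)[C@@H:6]([SiH2:8]C)[CH:7]=[CH2:5]`

Each of the two reactions drawn here, read from left to right, is a 1,3-silyl shift of an allylsilane.

The single change between the two structures is the group on C6: a 4-fluorophenyl ring in the 4-fluorophenyl member, a tert-butyl group in the tert-butyl member. Each reactant carries a silicon atom, Si8, that bears one methyl group and two hydrogens and is bonded to the methylene carbon C5. C5 is joined by a single bond to C7, and C7 by a double bond to C6, which bears one hydrogen and the varied group. The three-carbon chain therefore has silicon at one end and the varied group at the other. In both reactions the Si8-C6 bond forms and the Si8-C5 bond breaks. C7-C6 drops to a single bond, and C5-C7 rises to a double bond. The varied group stands directly on C6, an atom that gains a bond, and two carbons away from C5, the atom that gives up silicon. In each product, C6 is a stereocentre bonded to Si8, one hydrogen, the varied group and C7, and C7 and C5 form a vinyl group with C5 as its methylene end.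

A gap is called only where it is larger than 1.0 kcal/mol; both members' barriers are counted from the reactant at its lowest located minimum; the level and the medium stay the same throughout: B3LYP-D3(BJ)/def2-SVP, in the gas phase; the geometries come from B3LYP-D3(BJ)/def2-SVP for both kinds of energy, the harmonic frequencies from the same level; a free energy here means 298.15 K and an ideal gas at 1 atm for every molecule.

For the 4-fluorophenyl member the barrier in electronic energy is 47.9 kcal/mol, for the tert-butyl member it is 51.5 kcal/mol; between the two lies a gap of 3.6 kcal/mol, the 4-fluorophenyl member being the lower.

In free energy the barrier is 48.2 kcal/mol for the 4-fluorophenyl member and 52.2 kcal/mol for the tert-butyl member; the gap is 4.0 kcal/mol, and the lower barrier is the 4-fluorophenyl member's.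

From electronic energy to free energy the 4-fluorophenyl member's barrier moves by +0.3 kcal/mol and the tert-butyl member's by +0.7 kcal/mol: the gap (the tert-butyl member's barrier less the 4-fluorophenyl member's) goes from +3.6 kcal/mol to +4.0 kcal/mol and so moves by 0.4 kcal/mol.

Among 245 counted pairs that 186 reactions of the class form, barriers move by 0.4 kcal/mol in the median, gaps by 0.3 kcal/mol, each taken without its sign; in eight of ten pairs the gap moves by 0.6 kcal/mol at most; the order that is called in electronic energy, in 158 pairs, stands in free energy in 145, is turned round in none and is too close to call in 13; this pair is one of those counted.

For a further pair of this class, the gap in electronic energy stands for the gap in free energy, give or take 0.6 kcal/mol in eight cases of ten; the barriers themselves move somewhat further: 0.4 kcal/mol in the median against 0.3 kcal/mol, less than twice as far; these numbers leave aside how near the harmonic treatment comes to the truth.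

For this pair the gap's move is 0.4 kcal/mol: within the 0.6 kcal/mol of eight in ten; the 4-fluorophenyl member has the lower barrier in electronic energy and in free energy alike: the order holds.

How often such an estimate holds was counted on some computed cases of the class; for further cases it may hold less often.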